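Which bonds change, and between which atoms, in the step `CS[C:2](=[S:6])[O:3][C@@:1](C)(Cc1ccco1)[CH3:5]>>CS[C:2]([SH:6])=[O:3].C[C:1](Cc1ccco1)=[CH2:5]`?

As drawn, from left to right, this step is a Chugaev elimination.

C1 carries O3, a methyl group, a methylene group bonded to a furan ring, and the methyl carbon C5, and H5 is a hydrogen on C5. O3 links C1 to the thiocarbonyl carbon C2, which also bears a methylsulfanyl group and is drawn with a double bond to S6. The furan ring has five atoms, one of them oxygen, and the carbon next to that oxygen is joined to the methylene group on C1.

The product side holds two separate molecules. In the smaller one, C2 bears the methylsulfanyl group, a double bond to O3 and a single bond to S6, and S6 carries the former H5. The other is an alkene in which C1 bears the methyl group, the furan-bearing methylene group and a double bond to C5, a terminal methylene carbon.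

H5-S6 is the new bond on the product side, and H5-C5 and C1-O3 are gone. H5 passes from C5 to S6. C5-C1 rises to a double bond, O3-C2 rises to a double bond, and C2-S6 drops to a single bond.

The energies are electronic, in the gas phase; reaction energies are differences between the separate, relaxed molecules of the two sides; both levels are run on one set of geometries, from B3LYP-D3(BJ)/def2-SVP. At B3LYP/def2-SVP this step's reaction energy is 7.8 kcal/mol; at B3LYP-D3(BJ)/def2-SVP it is 17.4 kcal/mol; the shift is +9.6 kcal/mol. Within the class, over 148 counted steps, shifts run from +5.4 kcal/mol to +10.0 kcal/mol in eight cases of ten, with a median of +7.6 kcal/mol; this step is among those counted and lies inside that span. On a further step of the class, its reaction energy at B3LYP/def2-SVP plus 7.6 kcal/mol stands for the one at B3LYP-D3(BJ)/def2-SVP, usually to within 2.4 kcal/mol, that span's farthest reach from its median; that margin is on the change of level alone. Worked on this step, 7.8 kcal/mol plus 7.6 kcal/mol makes 15.4 kcal/mol, against 17.4 kcal/mol at B3LYP-D3(BJ)/def2-SVP, a gap of 2.0 kcal/mol, inside the margin.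

How often such an estimate holds was counted on some computed cases of the class; for further cases it may hold less often.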